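In `CCOc1cccc[c:5]1[O:9]/[CH:1]=[N:8]/C>>CCOc1cccc[c:5]1[N:8](C)[CH:1]=[O:9]`, the bond C5-N8 has to be made and the bond C5-O9 has to be broken. Both bonds end at the same ring carbon, so C5 keeps its place in the benzene ring and exchanges one neighbour for another. The ring carries an ethoxy group on the carbon next to C5, and that group stands unchanged on both sides of the arrow. On the left, O9 links C5 to C1, and C1 bears one hydrogen and a double bond to N8, which carries a methyl group. On the right, N8 is bound to C5, to the methyl group and to C1, while O9 is bound to C1 alone. Counting atoms on both sides gives one and the same formula, so the step is an isomerisation within one molecule: no partner enters and no fragment leaves. The chain of O9, C1 and N8 is present on both sides, and the aryl ring stands at one end of that chain on the left and at the other end on the right. The remaining two changes lie inside the chain: O9-C1 rises to a double bond and C1-N8 drops to a single bond. The carbon-nitrogen double bond of the reactant thus gives way to the carbon-oxygen double bond of a formamide group in the product. In that product N8 bears three carbon substituents, and C1 keeps its hydrogen. How high is the barrier to this transfer?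

Each number in a solvent rests on single points at the gas-phase geometries, in electronic energy at B3LYP-D3(BJ)/def2-SVP, and is set against the gas phase; the barrier is counted from the minimum at the reactant end of the path; up to 0.5 kcal/mol counts as about the same. For the transfer of the aryl ring from O9 to N8, the calculation gives a barrier of 43.6 kcal/mol in the gas phase. In acetonitrile the conductor-like model lowers the barrier by 0.4 kcal/mol and SMD lowers it by 0.8 kcal/mol: the first counts as about the same as in the gas phase. In toluene the conductor-like model lowers the barrier by 0.2 kcal/mol and SMD lowers it by 0.8 kcal/mol: the first counts as about the same as in the gas phase. In the conductor-like model the barrier comes out about the same in acetonitrile and in toluene: 0.2 kcal/mol apart. Charges are IAO charges. The labelled atoms are the ring carbon C5, the bridging oxygen O9, the imine carbon C1 and the nitrogen N8 as drawn in the reactant, and at them C5-N8 forms, C5-O9 breaks, O9-C1 rises to a double bond and C1-N8 drops to a single bond. Signs aside, the labelled atoms bear about as much charge at the transition state as at the reactant end of the path. Take 100 steps computed alike whose labelled atoms bear about as much charge, signs aside, at the transition state: acetonitrile in the conductor-like model lowers the barrier in 48 of them, leaves it about the same in 35 and raises it in 17; this step is among the 35 with about the same barrier; in SMD acetonitrile lowers this step's barrier.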